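The question is which bonds change in the step `CS[C:1](=[S:2])[O:5][C@@H:7](C(C)(C)C)[CH3:6]>>CS[C:1]([SH:2])=[O:5].CC(C)(C)[CH:7]=[CH2:6]` and what barrier the calculation gives for it. In the reactant `CS[C:1](=[S:2])[O:5][C@H:7]([CH3:6])C(C)(C)C`, C1 carries three substituents: a methylsulfanyl group, the doubly bonded sulfur S2 and the oxygen O5. O5 links C1 to C7, a carbon that bears one hydrogen, a tert-butyl group and the methyl carbon C6. The step drawn here, read from left to right, is a Chugaev elimination. Six atoms react: the sulfur S2, the carbon C1, the oxygen O5, the carbons C7 and C6, and H6, one of the three hydrogens on C6. The other two hydrogens on C6, the hydrogen on C7, the tert-butyl group and the methylsulfanyl group stay on their atoms as drawn. One bond forms, H6-S2, and two bonds break, H6-C6 and C7-O5. The break at C7-O5 separates the reactant into two molecules. At the saddle point the reacting atoms form a ring of six atoms, running from S2 through C1, O5, C7, C6 and H6 back to S2. In `CS[C:1](=[O:5])[SH:2]`, O5-C1 rises to a double bond and C1-S2 drops to a single bond; S2 now bears the former H6, and C1 keeps the methylsulfanyl group. In `[CH2:6]=[CH:7]C(C)(C)C`, C6-C7 rises to a double bond; C7 now bears the tert-butyl group and one hydrogen, and C6 is a methylene end. Counted from the reactant at its lowest located minimum: electronic energies, gas phase, geometries from B3LYP-D3(BJ)/def2-SVP throughout. -1.3 kcal/mol: by so much this step's barrier moves from B3LYP-D3(BJ)/def2-SVP, 31.3 kcal/mol, to B3LYP-D3(BJ)/def2-TZVP, 30.0 kcal/mol. Among the 73 steps of its class computed alike the median move is -1.6 kcal/mol; between -2.3 kcal/mol and -0.9 kcal/mol lie eight of ten: this step lies inside that span. For a next step of this class computed alike: add the class's median to the barrier at B3LYP-D3(BJ)/def2-SVP and allow for 0.7 kcal/mol: in eight of ten or more of these steps the sum lay that near the barrier at B3LYP-D3(BJ)/def2-TZVP. For this step the sum is 29.7 kcal/mol and the barrier at B3LYP-D3(BJ)/def2-TZVP 30.0 kcal/mol: 0.3 kcal/mol apart, within the allowance; without the median added the miss is 1.3 kcal/mol; this step is itself among the 73 steps counted.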